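The forecaster thought first of an ethynyl carbon that would have to change partners. I keep that in mind and look at the structures myself. The reactant is `C#[C:8][CH2:4][CH:6](O)[C:9](C)=O`. The products are `O[CH:6]=[CH2:4]` and `C#[C:8][C:9](C)=O`. I read off the changes. C4-C8 breaks. C6-C9 breaks. C9-C8 forms. C6-C4 rises to a double bond. The reacting atoms are C8, C4, C6 and C9, and they make a ring of four atoms at the transition state. Good. That is the frame of the problem.

Now the forecast, step by step. The forecaster reasoned that the hydroxyl group on C6 would feed the developing double bond of the enol fragment. It reasoned that the carbonyl carbon C9 would take up the incoming alkynyl carbon readily. The forecaster judged a rearrangement through a tight bridged arrangement to be intrinsically costly all the same. It expected two separate products, one of them an enol, to lie above the reactant in energy. From both points the forecaster concluded that the barrier should be high.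

Next, the look of the saddle point. The forecaster argued that the step would be uphill and that the new C9-C8 bond should be largely in place before the fragments could part. It therefore expected a transition state like the products, a late one. The forecaster pictured C4-C8 as already well stretched there. It expected the forming C9-C8 contact to be the shorter of these two distances.

That is the forecast. I commit to it as it stands and turn to the calculation.

Bond orders (Wiberg, IAO basis) and IAO charges are ours, at B3LYP-D3(BJ)/def2-SVP on the geometries of the RGD1 data set. The saddle point and the energies are that set's own: electronic energies at B3LYP-D3/TZVP in the gas phase, each side as the set optimised it, each molecule on its own. The set assigned the saddle point to this reaction with a trained classifier, and it reports no path followed from it at a DFT level.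

I take the geometry before anything else. The new bond is my opening question, and the optimised saddle point has a C9-C8 distance of 1.62 Å at the transition state. On this distance: the forecast of 1.98 Å for C9-C8 is 0.36 Å longer than the calculated value. I move to the bond between the methylene carbon and the alkynyl carbon, where the structure shows a C4-C8 distance of 1.95 Å. The forecast of 2.15 Å for C4-C8 is 0.20 Å longer than the calculated value. One length remains in the ring, and I find a C6-C9 distance of 1.76 Å.

Lengths are one measure. Bond orders are the other, so I ask how far each bond has come. For the new bond, C9-C8 has made 72% of its change in bond order. For the two that break, C4-C8 has made 60% of its change in bond order, and C6-C9 has made 34% of its change in bond order. I note the comparison between the breaking pair: at the transition state, C4-C8 is further along than C6-C9. The enol bond comes with a bond order of 1.15 for C6-C4 at the transition state. I want one figure for the whole ring, and here it is: on average the three forming and breaking bonds stand at 55% of their change in bond order. How evenly the changes are spread is given as a synchronicity of 0.81 at the transition state. As to where the saddle point stands between the two sides, the blind forecast that the transition state would be late does not hold: the saddle point is central.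

Now the energies. I take the balance of the two sides, and the computed result is a 25.9 kcal/mol reaction energy. For the back reaction there is a reverse barrier of 56.9 kcal/mol above the separate products. The forward climb is the remaining item, and the calculation finds a barrier above the reactant that comes to 82.8 kcal/mol. Set beside that height, the blind forecast of 62.0 kcal/mol for the barrier lies 20.8 kcal/mol under the calculated value.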